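The cyclopropyl member: `C/[N:4]=[N+:5](\C)[N-:7]C1CC1.FC[C:1]#[CH:9]>>C[N:4]1[N:5](C)[N:7](C2CC2)[C:1](CF)=[CH:9]1`. The trifluoroacetyl member: `C/[N:4]=[N+:5](\C)[N-:7]C(=O)C(F)(F)F.FC[C:1]#[CH:9]>>C[N:4]1[N:5](C)[N:7](C(=O)C(F)(F)F)[C:1](CF)=[CH:9]1`. Each of the two reactions drawn here, read from left to right, is a 1,3-dipolar cycloaddition of an azimine to an alkyne.

One thing differs between the two drawings: the group on N7. In the cyclopropyl member, N7 carries a three-membered carbon ring, bonded through one of its ring carbons. In the trifluoroacetyl member, N7 carries a carbonyl carbon, and that carbon bears a trifluoromethyl group. Everything else is shared. The azimine is a chain of three nitrogens: N4, N5, N7. N4 has a methyl group and is double-bonded to N5. N5 has a methyl group too, plus a formal positive charge. N7, the end with the formal negative charge, is singly bonded to N5. The alkyne partner is the same molecule in both: C9 is the terminal carbon with its hydrogen, and C1 is the internal carbon, bearing a fluoromethyl group.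

Two bonds form: N4-C9 and N7-C1. No bond breaks as drawn. N4-N5 drops to a single bond, and C9-C1, triple in the alkyne, is a double bond in the product. The varied group sits directly on a reacting atom: N7 is an end of the azimine and takes the new bond to C1. Each product is a neutral five-membered ring of N4, N5, N7, C1 and C9, with methyl groups on N4 and N5, the fluoromethyl group on C1, a hydrogen on C9, and the varied group on N7.

A gap is called only where it is larger than 1.0 kcal/mol; electronic energy and the gas phase apply to every barrier here; for either member a barrier is the height above the separated molecules; the geometries come from B3LYP-D3(BJ)/def2-SVP for both levels. At M06-2X/def2-TZVP the calculation gives 12.9 kcal/mol for the cyclopropyl member and 12.2 kcal/mol for the trifluoroacetyl member: the two lie 0.7 kcal/mol apart, too close to call. The barriers at ωB97M-V/def2-TZVP are 12.4 kcal/mol for the cyclopropyl member and 10.7 kcal/mol for the trifluoroacetyl member; the gap is 1.7 kcal/mol, and the lower barrier is the trifluoroacetyl member's. Between M06-2X/def2-TZVP and ωB97M-V/def2-TZVP the two barriers move by -0.5 kcal/mol (the cyclopropyl member) and -1.5 kcal/mol (the trifluoroacetyl member); the gap, the trifluoroacetyl member's barrier less the cyclopropyl member's, goes from -0.7 kcal/mol to -1.7 kcal/mol: a move of 1.0 kcal/mol. Across 570 counted pairs of 377 reactions in this class, barriers move by 1.0 kcal/mol in the median, gaps by 0.4 kcal/mol, each taken without its sign; in eight of ten pairs the gap moves by 0.8 kcal/mol at most; among the 402 pairs with a called gap at M06-2X/def2-TZVP the order is the same at ωB97M-V/def2-TZVP for 358, the other way round for none and too close to call for 44; this pair is among those counted. With a further pair of the class in view, carry the gap over from M06-2X/def2-TZVP to ωB97M-V/def2-TZVP unchanged and allow 0.8 kcal/mol, which covers eight cases of ten; a single barrier is another matter: its median move, 1.0 kcal/mol, is at least twice the gap's, 0.4 kcal/mol; the 0.8 kcal/mol comes from the spread of the gaps' moves and says nothing of the error of either level. For this pair the gap's move is 1.0 kcal/mol: beyond the 0.8 kcal/mol that covers eight cases of ten; at M06-2X/def2-TZVP the two are too close to call; at ωB97M-V/def2-TZVP the trifluoroacetyl member has the lower barrier.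

How often such an estimate holds was counted on some computed cases of the class; for further cases it may hold less often.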